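A: Start with the drawing, `[H]/[N:6]=[CH:3]/[CH:8](C)[CH2:5][CH2:2]N`. N6 is an imine nitrogen that carries one hydrogen and is doubly bonded to C3. C3 is joined to C8, which bears a methyl group. C8 is joined to the methylene C5, and C5 to C2, which carries an amino group and the hydrogen H2.

B: And the products?

A: `C/[CH:8]=[CH:3]\[NH2:6]` and `N[CH:2]=[CH2:5]`. The chain is cut into two pieces. N6-H2 forms, H2-C2 breaks, and C8-C5 breaks. C2-C5 rises to a double bond, C3-C8 rises to a double bond, and N6-C3 drops to a single bond.

B: Count the atoms involved.

A: N6, C3, C8, C5, C2 and H2. In the transition state they form a ring of six atoms.

B: What would one guess from that alone?

A: The forecaster reasoned that six atoms able to close into one ring should react in a single pass with no intermediate. It expected the cost of breaking a carbon-carbon and a carbon-hydrogen bond to be only partly repaid at the top.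

B: Did it see anything that should ease the climb?

A: The forecaster thought that the amino group on C2 would steady the charge building up there as the hydrogen leaves. It reasoned that an imine nitrogen should take up a hydrogen readily, and that the methyl group on C8 would help the new double bond. The forecaster concluded that these features would bring the barrier down from what such a cleavage would otherwise cost.

B: And the sequence of events?

A: The forecaster argued that the amino group would favour cleavage of the carbon-carbon bond ahead of the hydrogen transfer. It expected bond breaking and bond making both to be partly advanced at the top.

B: Then walk the path. First the conventions.

A: For the energies, unless something else is named, an energy here is an electronic energy at B3LYP-D3(BJ)/def2-SVP in the gas phase, and a barrier is counted from the minimum at the reactant end of the path. For the bonds, bond orders are Wiberg bond orders in the IAO basis.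

B: Where do H2 and the two carbons stand at the start of the stretch?

A: The calculation gives a point there: 3% into the stretch of the path in which the bonds change, the electronic energy at B3LYP-D3(BJ)/def2-SVP in the gas phase stands at 13.6 kcal/mol above the minimum at the reactant end of the path; N6-H2 is 1.90 Å long (bond order 0.05), H2-C2 is 1.10 Å long (0.89), C8-C5 is 1.65 Å long (0.94).

B: Now look at the same three bonds at the other end, where H2 should sit on nitrogen.

A: In the calculation, 100% into that stretch the energy stands at 33.8 kcal/mol; N6-H2 is 1.03 Å long (bond order 0.88), H2-C2 is 2.11 Å long (0.03), C8-C5 is 2.49 Å long (0.08).

B: Where between these two does the top lie?

A: According to the calculation, the transition state lies at 52% of the stretch of the path in which the bonds change. On its position, the blind forecast that the transition state would be central holds: judged by how far the bond changes have come, the transition state is central.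

B: Is there any pause on the way?

A: On the shape of the path, the forecast that the path would run in one stage holds: along the path the bonds change in one stage.

B: How high is the top?

A: The calculation gives a barrier of 51.3 kcal/mol in electronic energy above the minimum at the reactant end of the path at B3LYP-D3(BJ)/def2-SVP in the gas phase. A single point on the same geometry gives a barrier of 57.9 kcal/mol in electronic energy above the minimum at the reactant end of the path at ωB97M-V/def2-TZVP//B3LYP-D3(BJ)/def2-SVP in the gas phase.

B: And against the estimate?

A: On the height, the blind forecast of 38.0 kcal/mol for the barrier in electronic energy above the minimum at the reactant end of the path at B3LYP-D3(BJ)/def2-SVP in the gas phase came out 13.3 kcal/mol too low.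

B: Last, which of the carbon-carbon cleavage and the hydrogen arrival moves when?

A: The calculation finds that N6-H2 is half changed at 48% of the stretch of the path in which the bonds change, and that C8-C5 is half changed at 53% of that stretch. On the sequence, the blind forecast that C8-C5 would change before N6-H2 along the path stays open: the calculation does not settle it.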